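Which atoms join in this step, and what margin do I keep on its numbers?

Start with the drawing and the groups at its reacting atoms: `[CH:1]#[N+:4][CH2-:9].COc1ccccc1[C:7]#[C:8]C>>COc1ccccc1[C:7]1=[C:8](C)[CH:1]=[N:4][CH2:9]1`. As drawn, from left to right, this step is a 1,3-dipolar cycloaddition of a nitrile ylide to an alkyne.

In the ylide, C1 carries one hydrogen and a triple bond to N4, which bears the formal positive charge. N4 is joined to C9, a methylene end with the formal negative charge. In the alkyne, C7 and C8 share the triple bond. C7 carries a phenyl ring whose neighbouring ring carbon bears a methoxy group, and C8 carries a methyl group.

On the product side stands one neutral molecule, a five-membered ring of four carbons and one nitrogen. The new bonds are C1-C8 and C9-C7, which link the two ends of the ylide to the two ends of the alkyne. No bond is lost outright. C8-C7, triple in the alkyne, is a double bond in the product, with the methyl group and the substituted phenyl ring at its ends. The carbon-nitrogen triple bond of the ylide is drawn double in the product. C9 is now a ring methylene between N4 and C7, and the formal charges are gone.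

The comparison is of electronic energies in the gas phase; the geometries come from B3LYP-D3(BJ)/def2-SVP and stay the same at both levels; by reaction energy is meant the difference between the separate, relaxed molecules of the two sides. For this step the calculation gives a reaction energy of -88.5 kcal/mol at M06-2X/def2-TZVP and of -93.5 kcal/mol at ωB97M-V/def2-TZVP: the reaction energy shifts by -5.0 kcal/mol. Among the 296 steps counted for this class, the median shift is -4.8 kcal/mol and eight of ten fall between -5.7 kcal/mol and -4.2 kcal/mol; among those counted, this step lies inside that span. For a further step in this class, the class's rule gives that step's reaction energy at ωB97M-V/def2-TZVP as the one at M06-2X/def2-TZVP less 4.8 kcal/mol, with a margin of 0.9 kcal/mol, that span's farthest reach from its median; what the margin covers is the shift's spread among the counted steps, not the error of either level. Applied to this step, the rule turns -88.5 kcal/mol into -93.3 kcal/mol (less 4.8 kcal/mol), where ωB97M-V/def2-TZVP gives -93.5 kcal/mol; the two values lie 0.2 kcal/mol apart, inside the margin.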